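The ethyl member is `CC/[CH:3]=[N+:1](/C)[O-:8].FC(F)[C:2]#[CH:5]>>CC[C@@H:3]1[N:1](C)[O:8][CH:5]=[C:2]1C(F)F`, and the vinyl member is `C=C/[CH:3]=[N+:1](/C)[O-:8].FC(F)[C:2]#[CH:5]>>C=C[C@H:3]1[N:1](C)[O:8][CH:5]=[C:2]1C(F)F`.

Each of the two reactions drawn here, read from left to right, is a 1,3-dipolar cycloaddition of a nitrone to an alkyne.

The ethyl member and the vinyl member share one alkyne, `[CH:5]#[C:2]C(F)F`, and one set of reacting atoms. In the alkyne, C2 and C5 are joined by a triple bond; C2 carries a difluoromethyl group and C5 a hydrogen. The other molecule in each member is a nitrone: C3 is double-bonded to N1, and N1 carries a methyl group and O8, with a formal positive charge on N1 and a formal negative charge on O8. C3-C2 and O8-C5 form, and no bond is drawn as breaking. C3-N1 drops to a single bond, and C2-C5 stands as a double bond in the product. The one group that is changed sits on C3, an atom that gains a bond: ethyl in the ethyl member, vinyl in the vinyl member. Its own carbon-carbon bonds are drawn alike on both sides of each reaction. Each product is a five-membered ring of C3, N1, O8, C5 and C2 that carries no formal charges, with the methyl group on N1, the difluoromethyl group on C2, a hydrogen on C5 and the changed group on C3.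

Both members' barriers are counted from the separated molecules; the energies in both media rest on the geometries optimised in the gas phase; two barriers that lie 1.0 kcal/mol or less apart count as too close to call; every barrier below is an electronic energy at B3LYP-D3(BJ)/def2-SVP. In the gas phase the barrier is 3.1 kcal/mol for the ethyl member and 5.7 kcal/mol for the vinyl member; the gap is 2.6 kcal/mol, and the lower barrier is the ethyl member's. In a conductor-like polarizable continuum model of toluene one finds a barrier of 5.5 kcal/mol for the ethyl member and of 7.9 kcal/mol for the vinyl member; the ethyl member's is the lower by 2.4 kcal/mol. Set against the gas phase, the conductor-like model of toluene moves the ethyl member's barrier by +2.4 kcal/mol and the vinyl member's by +2.2 kcal/mol; the vinyl member's barrier less the ethyl member's makes a gap of +2.6 kcal/mol before the change and of +2.4 kcal/mol after, a move of 0.2 kcal/mol. Over 266 counted pairs, made of 274 reactions of this class, by size, the median move is 2.2 kcal/mol for a barrier and 0.2 kcal/mol for a gap, and eight gaps of ten move by 0.4 kcal/mol or less; among the 183 pairs with a called gap in the gas phase the order is the same in the conductor-like model of toluene for 173, the other way round for none and too close to call for 10; the count holds this pair too. As for a further pair of this class, the estimate of the gap in the conductor-like model of toluene is the gap in the gas phase, to within 0.4 kcal/mol in eight cases of ten; against a gap's 0.2 kcal/mol, a barrier's own median move is 2.2 kcal/mol: twice as much or more; the 0.4 kcal/mol comes from the spread of the gaps' moves and holds nothing of the error of the continuum model. Worked on this pair: a move of 0.2 kcal/mol, within the 0.4 kcal/mol that eight of ten keep; the ethyl member has the lower barrier in the gas phase and in the conductor-like model of toluene alike: the order holds.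

How often such an estimate holds was counted on some computed cases of the class; for further cases it may hold less often.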